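`Fc1cccc([N:4]=[N+:2]=[N-:7])c1.O=C[CH:6]=[CH2:3]`

Start with what stays the same in both reactions. The azide `Fc1cccc([N:4]=[N+:2]=[N-:7])c1` is one partner in both, with its fluorophenyl ring on N4, N2 in the middle and N7 at the end of the chain. Each time it meets an alkene with a methylene end, C3, and a substituted end, C6. Two bonds form, N4-C3 and N7-C6, so a ring of five atoms closes through C6, N7, N2, N4 and C3.

What changes, then? The group on C6, and nothing else: a formyl group in `O=C[CH:6]=[CH2:3]` and a cyanomethyl group in `N#CC[CH:6]=[CH2:3]`. You can see at once where it sits: directly on an atom that gains a bond, the carbon that bonds to N7. That leaves three questions for you. What happens to the barrier? What happens to N7-C6, the new bond at that carbon? And does N4-C3, the new bond at the other alkene carbon, respond too?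

We need one convention for the energies. Here the level is ωB97M-V/def2-TZVP//B3LYP-D3(BJ)/def2-SVP in the gas phase, energies are told in electronic energy and a barrier is measured from the separated molecules, save where something else is named. In the calculation, going from the cyanomethyl member to the formyl member lowers the barrier in electronic energy above the separated molecules at ωB97M-V/def2-TZVP//B3LYP-D3(BJ)/def2-SVP in the gas phase by 1.4 kcal/mol, from 18.4 kcal/mol to 17.0 kcal/mol.

Now look at each transition state, beginning at the carbon that carries the changed group. How long is N7-C6 there? N7-C6 at the transition state of the formyl member, 2.26 Å, is longer than that bond at the transition state of the cyanomethyl member, 2.13 Å. Then move across to N4-C3: N4-C3 at the transition state of the formyl member, 2.04 Å, is shorter than that bond at the transition state of the cyanomethyl member, 2.13 Å. Now compare the two new bonds inside each member: N7-C6 at the transition state of the formyl member, 2.26 Å, is longer than N4-C3, 2.04 Å, and N4-C3 at the transition state of the cyanomethyl member, 2.13 Å, and N7-C6, 2.13 Å, are about the same.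

Lengths are one measure and bond orders are another, and the bond orders are of Wiberg's kind, in the IAO basis, at B3LYP-D3(BJ)/def2-SVP. How far has each new bond come? At C6, the share of its change in bond order that N7-C6 has made at the transition state of the formyl member, 31%, is smaller than that at the transition state of the cyanomethyl member, 37%. At the other alkene carbon, the share of its change in bond order that N4-C3 has made at the transition state of the cyanomethyl member, 35%, and that at the transition state of the formyl member, 40%, are about the same. Where on the path do you find the transition state? The transition state is early in both members.

And where does the step end? With the ring closed, the reaction energy in electronic energy between the separate, relaxed molecules of the two sides at ωB97M-V/def2-TZVP//B3LYP-D3(BJ)/def2-SVP in the gas phase for the formyl member, -28.2 kcal/mol, is higher than that for the cyanomethyl member, -31.4 kcal/mol.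

Does the N7-C6 distance at the transition state go along with the barrier in this pair?

In this pair the lower barrier in electronic energy above the separated molecules at ωB97M-V/def2-TZVP//B3LYP-D3(BJ)/def2-SVP in the gas phase goes with the longer N7-C6 distance at the transition state.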